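The diazo compound `C[CH:1]=[N+:7]=[N-:9]` carries a methyl group and one hydrogen on C1, which is bonded to N7, and N7 is bonded to the terminal N9. N9 bears no substituent. In the alkene `CC[C:6](C)=[CH2:2]`, the double bond joins C2, a methylene end with two hydrogens, to C6, which bears a methyl and an ethyl group and no hydrogen. Each end of the three-atom chain can reach either end of the double bond, and two orientations are open. In paths 1 and 2, C1-C2 and N9-C6 form. In paths 3 and 4, C1-C6 and N9-C2 form. Two bonds form on every path, C1-N7 drops to a single bond, the bond between C2 and C6 drops to a single bond, and a ring of five atoms closes. The paths of a pair make the same bonds and go by the relative configuration of C1 and C6: path 1 ends in `CC[C@]1(C)C[C@H](C)N=N1`, path 2 in `CC[C@]1(C)C[C@@H](C)N=N1`, path 3 in `CC[C@@]1(C)CN=N[C@@H]1C` and path 4 in `CC[C@]1(C)CN=N[C@@H]1C`.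

The forecaster reasoned that the carbon end of the dipole would lead the approach and would prefer the open methylene end C2. The forecaster reasoned that joining C1 to C6 would press the C1 methyl against the methyl and ethyl groups on C6. It thought that the alkyl groups on C6 would stabilise the partial positive character developing there during bonding to N9. The forecaster expected that paths 1 and 2 would lie below paths 3 and 4. The forecaster judged that path 2 would lie slightly below path 1 because its C1 methyl would sit away from the ethyl group. It reasoned that path 3 would keep the C1 methyl away from the ethyl group and that path 4 would bring the two together on adjacent forming centres. The expected sequence of barriers would therefore be path 2, path 1, path 3, path 4.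

Throughout, energies are given in electronic energy at ωB97M-V/def2-TZVP//B3LYP-D3(BJ)/def2-SVP in the gas phase, unless something else is named, and a barrier is counted from the separated molecules. The blind forecast that the barriers would rise in the order path 2, path 1, path 3 and path 4 holds as far as the calculation tells them apart: in rising order of the barrier in electronic energy above the separated molecules at ωB97M-V/def2-TZVP//B3LYP-D3(BJ)/def2-SVP in the gas phase: path 1, 15.7 kcal/mol, and path 2, 15.7 kcal/mol, about the same; path 3, 18.3 kcal/mol, and path 4, 18.4 kcal/mol, about the same.

The two new bonds can be followed by length and by bond order, and bond orders are Wiberg bond orders in the IAO basis, at B3LYP-D3(BJ)/def2-SVP. For the orientation that joins C1 to C6, the optimised structure has C1-C6 at 2.29 Å and N9-C2 at 2.24 Å at the transition state of path 3, and the two forming bonds have made 34% of their change in bond order on average. At the transition state of path 3, C1-C6 and N9-C2 are about equally far along. The diastereomeric partner shows C1-C6 at 2.29 Å and N9-C2 at 2.24 Å at the transition state of path 4, and the two forming bonds have made 34% of their change in bond order on average. At the transition state of path 4, C1-C6 and N9-C2 are about equally far along. Turning to the orientation that joins C1 to C2, the saddle point holds C1-C2 at 2.25 Å and N9-C6 at 2.32 Å at the transition state of path 2, and the two forming bonds have made 31% of their change in bond order on average. Its partner has C1-C2 at 2.25 Å and N9-C6 at 2.32 Å at the transition state of path 1, and the two forming bonds have made 31% of their change in bond order on average.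

Now the barriers within and across the pairs. For the two paths that join C1 to C2, the barrier in electronic energy above the separated molecules at ωB97M-V/def2-TZVP//B3LYP-D3(BJ)/def2-SVP in the gas phase of path 2 and that of path 1 lie 0.0 kcal/mol apart, which counts as about the same. Path 1 and path 2 lie too close to name a winner. Across the two orientations, the barrier in electronic energy above the separated molecules at ωB97M-V/def2-TZVP//B3LYP-D3(BJ)/def2-SVP in the gas phase of path 3 lies 2.6 kcal/mol above that of path 1. Likewise, the barrier in electronic energy above the separated molecules at ωB97M-V/def2-TZVP//B3LYP-D3(BJ)/def2-SVP in the gas phase of path 4 lies 2.7 kcal/mol above that of path 1.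

How evenly do the two new bonds develop in each saddle point? The calculation answers with a single measure: in rising order of the synchronicity at the transition state: path 1, 0.90, and path 2, 0.90, about the same; path 3, 0.96, and path 4, 0.96, about the same. As for the position along the path, the transition state is early in all four paths.

A second set of energies stands beside these, with a barrier on path 3 of 14.6 kcal/mol in electronic energy above the separated molecules at B3LYP-D3(BJ)/def2-SVP in the gas phase and a barrier on path 4 of 14.6 kcal/mol in electronic energy above the separated molecules at B3LYP-D3(BJ)/def2-SVP in the gas phase. The same set holds a barrier on path 2 of 12.0 kcal/mol in electronic energy above the separated molecules at B3LYP-D3(BJ)/def2-SVP in the gas phase and a barrier on path 1 of 12.0 kcal/mol in electronic energy above the separated molecules at B3LYP-D3(BJ)/def2-SVP in the gas phase.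

The four ring products remain. For these, in rising order of the reaction energy in electronic energy between the separate, relaxed molecules of the two sides at ωB97M-V/def2-TZVP//B3LYP-D3(BJ)/def2-SVP in the gas phase: path 2, -43.0 kcal/mol, and path 1, -42.7 kcal/mol, about the same; path 3, -38.8 kcal/mol, and path 4, -38.1 kcal/mol, about the same.

Does the reaction energy go along with the barrier here?

Among the four paths, in every pair that differs in both, the lower barrier in electronic energy above the separated molecules at ωB97M-V/def2-TZVP//B3LYP-D3(BJ)/def2-SVP in the gas phase goes with the lower reaction energy between the separate, relaxed molecules of the two sides.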